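Here is my step: `[CH2:7]=[N+:9]=[N-:3].COC(=O)c1ccc([C:5]#[CH:2])cc1>>COC(=O)c1ccc([C:5]2=[CH:2][N:3]=[N:9][CH2:7]2)cc1`. Two bonds have to form: C7-C5 and N3-C2. No bond has to break outright. I place the atoms. C7 is the methylene end of the diazo unit, N3 is its terminal nitrogen, and N9 stands between them. C5 is the alkyne carbon that carries the benzene ring. C2 is the alkyne carbon that carries hydrogen. Now I walk the new connections: C5, C2, N3, N9, C7, and back to C5. That is a ring of five atoms. C7-N9 drops to a single bond. C5-C2 is drawn triple in the alkyne and double in the ring. In the diazo compound, N9 carries a positive formal charge and N3 a negative one. In the product, both are neutral. The ester group stands on the benzene ring, and none of its bonds changes in the drawing.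

As drawn, from left to right, this step is a 1,3-dipolar cycloaddition of a diazo compound to an alkyne.

The drawing gives me connections and gives me no energy. I write down my questions. How high is the saddle point on the way from the separated molecules to this ring? Is that one number, or does it move when I keep the geometries and change the level?

I fix my terms now: the level is ωB97M-V/def2-TZVP//B3LYP-D3(BJ)/def2-SVP in the gas phase, the energies are given in electronic energy and a barrier is counted from the separated molecules, unless something else is named. The calculation finds a 17.1 kcal/mol barrier above the separated molecules, in electronic energy at ωB97M-V/def2-TZVP//B3LYP-D3(BJ)/def2-SVP in the gas phase. I take that as my starting entry.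

Next I hold the structures still and change only the method behind the energy. Side by side, on the geometries optimised at B3LYP-D3(BJ)/def2-SVP, the saddle point's and those of the minima on both sides, the barrier in electronic energy above the separated molecules in the gas phase comes to 14.3 kcal/mol at B3LYP-D3(BJ)/def2-SVP, 16.8 kcal/mol at M06-2X/6-311+G(d,p), 13.1 kcal/mol at PBE0-D3(BJ)/def2-SVP, 14.5 kcal/mol at PBE0-D3(BJ)/def2-TZVP and 17.1 kcal/mol at ωB97M-V/def2-TZVP.

All of these energies sit on geometries from one level. I measure three of the others against that one, in turn. The first comparison is this: from B3LYP-D3(BJ)/def2-SVP to M06-2X/6-311+G(d,p)//B3LYP-D3(BJ)/def2-SVP the barrier, counted from the separated molecules, rises by 2.5 kcal/mol; both barriers are in electronic energy in the gas phase. On to the second: from B3LYP-D3(BJ)/def2-SVP to PBE0-D3(BJ)/def2-SVP//B3LYP-D3(BJ)/def2-SVP the barrier, counted from the separated molecules, falls by 1.2 kcal/mol; both barriers are in electronic energy in the gas phase. The third changes both the functional and the basis set: from B3LYP-D3(BJ)/def2-SVP to PBE0-D3(BJ)/def2-TZVP//B3LYP-D3(BJ)/def2-SVP the barrier, counted from the separated molecules, moves by 0.2 kcal/mol: the two values count as about the same; both barriers are in electronic energy in the gas phase.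

I pass no verdict among them. I have my barrier entries, and I move on. One question remains: where does the step lead, once C7-C5 and N3-C2 stand in the ring?

The step ends with a reaction energy that comes to -53.8 kcal/mol between the minima at the two ends of the path, in electronic energy at ωB97M-V/def2-TZVP//B3LYP-D3(BJ)/def2-SVP in the gas phase. The same path closes on a reaction energy that comes to -51.2 kcal/mol between the minima at the two ends of the path, in electronic energy at B3LYP-D3(BJ)/def2-SVP in the gas phase.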